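`CO[C:9]#[CH:6].c1ccc2c(c1)O[BH:3]O2`

The bonds you have to keep your eye on today are C6-B3, C9-H3 and B3-H3, and here they are in the reaction as drawn: `CO[C:9]#[CH:6].c1ccc2c(c1)O[BH:3]O2>>CO/[CH:9]=[CH:6]/[B:3]1Oc2ccccc2O1`. On the left you have methoxyacetylene, `C#COC`, and catecholborane, `B1Oc2ccccc2O1`; on the right you have a single molecule, `CO/C=C/B1Oc2ccccc2O1`. As drawn, from left to right, this step is a hydroboration of an alkyne by a free monomeric borane, boron and hydrogen adding to one side over four centres.

What has to happen? Two bonds form and one breaks: C6-B3 forms, C9-H3 forms, and B3-H3 breaks, all in the same step. Follow H3 with your finger. It starts on boron and ends on carbon, on C9. Now follow B3. It gives up H3 and ends on C6.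

What do these atoms carry? Start with the alkyne and read its labels with care. C9 bears the methoxy group, joined through the oxygen, and C6 is the terminal carbon, bearing one hydrogen. C6-C9 is drawn as a triple bond on the left and as a double bond on the right. You can see, then, where each new bond goes: boron goes to the terminal carbon, and H3 goes to the carbon with the methoxy group.

And the borane? As drawn, catecholborane has two rings, a benzene ring and a five-membered ring fused to it, and the five-membered ring holds one boron and two oxygens. B3 bears H3 and those two oxygens, and each of the oxygens is bonded to a carbon of the benzene ring. Neither molecule carries a formal charge.

What does the product look like around the new double bond? C9 bears the methoxy group and the former H3. C6 bears its original hydrogen and the boron, which still sits in its five-membered ring with both oxygens attached. As drawn, the methoxy group and the boron stand on opposite sides of the double bond. The methyl group stays on its oxygen, and the benzene ring stays as it was.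

Counted from the complex of the two partners, the energies are electronic, at B3LYP-D3(BJ)/def2-SVP in the gas phase; how far a bond has come is measured by the share made of its change in Wiberg bond order from end to end of the path. 25.6 kcal/mol up to the saddle point, -59.9 kcal/mol from end to end of the path. The saddle point in numbers: C6-B3 1.69 Å (bond order 0.65), C9-H3 1.78 Å (bond order 0.14) and B3-H3 1.28 Å (bond order 0.71). At the saddle point the three forming and breaking bonds have come 34% of their way on the mean; its class, 92 steps computed alike, has a median of 28%, with eight of ten from 21% to 34%: this step lies at the upper edge of that span, within a point of its end. Halved at the median of their reaction energies, -48.9 kcal/mol, these steps show a median of 26% at the saddle points of the more downhill half and of 29% in the other half: 3 points apart, the more downhill half the less far along, but step by step the tie is weak (a correlation of +0.27 between reaction energy and progress; under +0.50): in this class the two halves do not part clearly; this step is of the more downhill half. Taken class by class, 167 classes computed alike: the classes' saddle points lie at a median of 26% in the third with the most downhill median reaction energies (-107.9 kcal/mol to -35.0 kcal/mol), 39% in the middle third, 51% in the third at the uphill end (-7.8 kcal/mol to +38.4 kcal/mol); this step's class, at -48.9 kcal/mol, belongs to the first third; for related steps textbooks know this direction, the more downhill the earlier the saddle point, as the Hammond postulate. Within 7 points of the median of this step's class: there lie eight of ten or more of its steps, and so much a next step of the class has to allow for.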